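In `C[S@:1](=[N:6]S(=O)(=O)CC#N)[C:9](C)(C)[CH3:2]>>C[S:1][NH:6]S(=O)(=O)CC#N.C[C:9](C)=[CH2:2]`, the bond to be made is H2-N6 and the bonds to be broken are H2-C2 and C9-S1. The step drawn here, read from left to right, is a syn elimination of a sulfilimine over five centres, the nitrogen taking the beta hydrogen, giving an alkene and a sulfenamide. The reactant is a sulfilimine whose sulfur, S1, is drawn with a defined configuration and carries three partners: a methyl group, C9 and N6. C9 bears two further methyl groups besides C2, and C2 is itself a methyl carbon with H2 among its three hydrogens. N6 carries a sulfonyl group, whose sulfur bears two oxygens and a methylene carbon that ends in a cyano group. H2 passes from C2 to N6, where it stands in the product beside the sulfonyl group. C9 leaves S1, and C2-C9 rises to a double bond. The alkene has both of its methyl groups on C9 and has C2 as its methylene end. In the sulfenamide, S1 has two partners, the methyl group and N6; the sulfur-nitrogen link, drawn double in the reactant, is drawn single there, and the drawing marks no configuration at S1. A barrier is counted from the reactant at its lowest located minimum; nothing was optimised in a solvent model: the gas-phase geometries are kept, and the energy in such a model is computed on them as they are; the level is B3LYP-D3(BJ)/def2-SVP throughout, and the kind of energy is electronic. This step has a barrier of 21.8 kcal/mol in the gas phase and one of 22.6 kcal/mol in a conductor-like polarizable continuum model of acetonitrile; that makes a shift of +0.8 kcal/mol. In the class as counted, 75 steps, a median shift of +3.2 kcal/mol is found, and a span of +1.2 kcal/mol to +4.6 kcal/mol for eight of ten; this step belongs to those counted and lies below that span. As for a further step of this class, add 3.2 kcal/mol to the value in the gas phase, and the result estimates that step's barrier in the conductor-like model of acetonitrile; that estimate has a margin of 2.0 kcal/mol (so far does the span reach from its median); what the margin covers is the shift's spread among the counted steps, not a model's error; with 2.0 kcal/mol of margin on 3.2 kcal/mol, eight cases of ten share the sign of the shift, while its size runs from +1.2 kcal/mol to +4.6 kcal/mol. For the step at hand, 21.8 kcal/mol plus 3.2 kcal/mol gives 25.0 kcal/mol, while the conductor-like model of acetonitrile gives 22.6 kcal/mol; the two lie 2.4 kcal/mol apart, outside the margin; with nothing added the gap would be 0.8 kcal/mol: on this step the rule does worse than leaving the barrier as it is. With the geometries unchanged, a better level, ωB97M-V/def2-TZVP, gives this step a gas-phase barrier of 33.4 kcal/mol.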